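How high is the barrier for this step, and how far does the number differ from one level of theory to the next?

Let us take it patiently, and start with the reaction as drawn, `C[N:1]([C:7](=O)O)[CH2:2]N>>C/[N:1]=[CH:2]/N.O=[CH:7]O`, looking at the groups on and next to the reacting atoms. N1 carries a methyl group and is bonded to both C2 and C7. C2 bears an amino group and the hydrogen H2. C7 bears a doubly bonded oxygen and a hydroxyl group.

Now compare the two sides. C7-H2 forms, C2-H2 breaks, N1-C7 breaks, and C2-N1 rises to a double bond. The reactant therefore splits into two molecules, `C/[N:1]=[CH:2]/N` and `O=[CH:7]O`. At the saddle point, the reacting atoms N1, C2, H2 and C7 form a ring of four atoms. The geometries of that saddle point and of the minima on both sides were optimised at B3LYP-D3(BJ)/def2-SVP, and every other level here is a single point on those geometries.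

Two questions are open. How high does this saddle point stand above the reactant end of the path? And how far does that number differ from level to level?

We begin with the level of the geometries. For the energies that come next, the level is B3LYP-D3(BJ)/def2-SVP in the gas phase and the energies are given in electronic energy, unless something else is named; a barrier is counted from the minimum at the reactant end of the path. The calculation finds a 79.9 kcal/mol barrier in electronic energy above the minimum at the reactant end of the path at B3LYP-D3(BJ)/def2-SVP in the gas phase. For the step as a whole, it gives a 6.0 kcal/mol reaction energy in electronic energy between the minima at the two ends of the path at B3LYP-D3(BJ)/def2-SVP in the gas phase.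

Now take the two single-point levels one at a time. In the first, the saddle point carries an 83.2 kcal/mol barrier in electronic energy above the minimum at the reactant end of the path at M06-2X/def2-TZVP//B3LYP-D3(BJ)/def2-SVP in the gas phase. The step as a whole comes out with an 11.1 kcal/mol reaction energy in electronic energy between the minima at the two ends of the path at M06-2X/def2-TZVP//B3LYP-D3(BJ)/def2-SVP in the gas phase. Set against B3LYP-D3(BJ)/def2-SVP, M06-2X/def2-TZVP//B3LYP-D3(BJ)/def2-SVP raises the barrier, counted from the minimum at the reactant end of the path, by 3.2 kcal/mol, both in electronic energy in the gas phase.

On the same structures, the remaining single point arrives at an 81.8 kcal/mol barrier in electronic energy above the minimum at the reactant end of the path at ωB97M-V/def2-TZVP//B3LYP-D3(BJ)/def2-SVP in the gas phase. The step as a whole is assigned a 10.2 kcal/mol reaction energy in electronic energy between the minima at the two ends of the path at ωB97M-V/def2-TZVP//B3LYP-D3(BJ)/def2-SVP in the gas phase. Set against B3LYP-D3(BJ)/def2-SVP, ωB97M-V/def2-TZVP//B3LYP-D3(BJ)/def2-SVP raises the barrier, counted from the minimum at the reactant end of the path, by 1.8 kcal/mol, both in electronic energy in the gas phase.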